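In `C[Si](C)(C)[C@:6]1(C)[CH:3]=[CH:8][C:7]1=O>>C[Si](C)(C)/[C:6](C)=[CH:3]\[CH:8]=[C:7]=O`, the bond that has to break is C7-C6, and the drawing shows no pair of atoms newly joined.

As drawn, from left to right, this step is an electrocyclic ring opening of a cyclobutenone to a vinylketene.

What is the molecule on the left? It is a ring of four carbons with one carbonyl group and one carbon-carbon double bond. The ring runs from C6 through C3 and C8 to C7 and closes back on C6. The ring double bond lies between C3 and C8, and the carbonyl oxygen stands on C7. C6 carries a methyl group and a trimethylsilyl group and is a stereocentre; C3 and C8 carry one hydrogen each.

What is the molecule on the right? It is an open chain with the atoms in the order C6, C3, C8, C7, and the oxygen at its end on C7.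

Which drawn bonds differ between the two sides? C3-C6 rises to a double bond, C8-C3 drops to a single bond, and C7-C8 rises to a double bond.

What stands at the C3-C6 double bond? The trimethylsilyl group on C6 is drawn cis to C8, and the methyl group trans to it.

The geometries come from B3LYP-D3(BJ)/def2-SVP and stay the same at both levels; all energies are electronic energies in the gas phase; reaction energies are differences between the reactant and the product, each at its lowest located minimum. This step's reaction energy reads -4.2 kcal/mol at M06-2X/def2-TZVP and -1.5 kcal/mol at ωB97M-V/def2-TZVP: a shift of +2.7 kcal/mol. For this class (919 counted steps), shifts run from +2.0 kcal/mol to +3.1 kcal/mol in eight cases of ten, with a median of +2.5 kcal/mol; this step, one of those counted, lies inside that span. As to a further step of the class, its reaction energy at M06-2X/def2-TZVP plus 2.5 kcal/mol stands for the one at ωB97M-V/def2-TZVP; 0.6 kcal/mol is the margin, as far as that span reaches from the median; that margin is on the change of level alone. Applied to this step, the rule turns -4.2 kcal/mol into -1.7 kcal/mol (plus 2.5 kcal/mol); the calculation at ωB97M-V/def2-TZVP has -1.5 kcal/mol, 0.2 kcal/mol away, inside the margin.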